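In `c1ccc([C:9]#[N+:6][CH2-:5])cc1` a phenyl ring sits on C9, and C9 is joined by a triple bond to the positively charged N6. N6 in turn carries C5, a methylene end with a formal negative charge. The reacting part of this molecule is the chain of three atoms C9, N6 and C5, with the phenyl ring on one end and two hydrogens on the other. In `C[C:4]#[C:8]c1ncco1` a carbon-carbon triple bond joins C4 and C8. C4 carries a methyl group, and C8 carries an oxazole ring. This ring is five-membered, with three carbons, one nitrogen and one oxygen, and it is attached through the carbon between its nitrogen and its oxygen. The two ends of the chain add across the triple bond of the second molecule. C9-C8 forms between the carbon with the phenyl ring and the carbon with the oxazole ring, and C5-C4 forms between the methylene end and the carbon with the methyl group. No bond is drawn as breaking. The product `C[C:4]1=[C:8](c2ncco2)[C:9](c2ccccc2)=[N:6][CH2:5]1` contains one new five-membered ring. Its members are C4, C8, C9, N6 and C5; C8-C4 is a double bond in it, N6 is doubly bonded to C9, and the formal charges are gone.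

30 reactions that we have computed ourselves make up a card (the numbers of one class's reactions, counted together) of this reaction's class: each is, as drawn, a 1,3-dipolar cycloaddition of a nitrile ylide to an alkyne; all of them pair a nitrile ylide with a disubstituted alkyne. The level is ωB97M-V/def2-TZVP//B3LYP-D3(BJ)/def2-SVP in the gas phase, the energies are electronic, and a barrier counts from the complex of the two partners. From 10.8 kcal/mol to 16.2 kcal/mol run the middle eight tenths of the card's barriers; the median of all is 13.1 kcal/mol. For a member left out, the estimate by the others' median lies 1.7 kcal/mol from its calculated barrier on the mean; it comes within two kcal/mol for 70% of the members. Made without this reaction, the estimate is 13.2 kcal/mol. This reaction's own calculation finds a barrier of 12.5 kcal/mol. Held against the range that eight in ten of the card's barriers fill, this barrier lies inside it. The estimate stands 0.7 kcal/mol too high, which is smaller than the 1.7 kcal/mol that the card errs by on the mean. At the saddle point, C9-C8 measures 2.33 Å to 2.51 Å in eight of ten of the card's reactions, 2.45 Å by the card's estimate and 2.50 Å in the calculation; C5-C4 measures 2.42 Å to 2.63 Å in eight of ten of the card's reactions, 2.54 Å by the card's estimate and 2.43 Å in the calculation. Which of the two forming bonds is the longer, the estimate has wrong: it says C5-C4, the calculation C9-C8.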